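`[F:5][C:6][F:4].O=[N+]([O-])c1ccc([C:7]#[C:3]c2ccccc2)cc1>>O=[N+]([O-])c1ccc([C:7]2=[C:3](c3ccccc3)[C:6]2([F:5])[F:4])cc1`

`[F:5][C:6][F:4].CC(C)O[C:7]#[C:3]c1ccccc1>>CC(C)O[C:7]1=[C:3](c2ccccc2)[C:6]1([F:5])[F:4]`

One class holds both reactions shown: taken from left to right as drawn, either one is an addition of a singlet carbene to an alkyne (a cyclopropene forms).

The single change between the two reactions is the group on C7: a 4-nitrophenyl group in the 4-nitrophenyl member, an isopropoxy group in the isopropoxy member. On the left-hand side of each reaction stand two separate molecules. One is difluorocarbene, in which C6 is bonded to F4 and F5 alone. The other is an alkyne, with C7 triply bonded to C3 and a phenyl group on C3. The right-hand side of each reaction is one molecule, a cyclopropene whose ring consists of C3, C6 and C7, with both fluorine atoms on C6. Two bonds are new on the right-hand side: C6-C7 and C6-C3. No drawn bond is gone. C7-C3 is a triple bond on the left-hand side and a double bond on the right-hand side. The changed group stands directly on C7, an atom whose bonds change, on both sides of each reaction. In the 4-nitrophenyl member a carbon of the benzene ring is bonded to C7, and the nitro group sits further off, on the ring carbon opposite that one. In the isopropoxy member the oxygen atom is bonded to C7, and the carbons of the isopropyl part lie further off, beyond the oxygen.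

Neither the level nor the medium changes: each number is a reaction energy at B3LYP-D3(BJ)/def2-SVP in the gas phase; two reaction energies within 1.0 kcal/mol of each other are too close to call; otherwise the more negative one is named as the lower; the same structures, optimised at B3LYP-D3(BJ)/def2-SVP, are used for both kinds of energy, and the harmonic frequencies come from that level; a reaction energy is, for both members, the difference between the separate, relaxed molecules of the two sides, left-hand side subtracted from right-hand side; free energy is meant at 298.15 K, with each molecule as an ideal gas at 1 atm; two molecules end as one in both reactions: translation and rotation are given up for vibration, a loss of entropy that the free energy counts and the electronic energy does not. Taken in electronic energy, the reaction energy is -56.6 kcal/mol in the 4-nitrophenyl member's case and -65.6 kcal/mol in the isopropoxy member's; the difference comes to 9.0 kcal/mol, and the lower value belongs to the isopropoxy member. In free energy the 4-nitrophenyl member shows a reaction energy of -41.6 kcal/mol, the isopropoxy member one of -48.2 kcal/mol; the difference comes to 6.6 kcal/mol, and the lower value belongs to the isopropoxy member. Run the isopropoxy member's reaction forwards and the 4-nitrophenyl member's backwards, on paper: the energy of that exchange is the isopropoxy member's reaction energy less the 4-nitrophenyl member's. From electronic energy to free energy, +15.0 kcal/mol is the shift of the 4-nitrophenyl member's reaction energy and +17.4 kcal/mol that of the isopropoxy member's; with its sign, the difference is -9.0 kcal/mol before and -6.6 kcal/mol after the change, 2.4 kcal/mol apart. In this class, where 177 pairs of 135 reactions are counted, a pair's difference changes by a median of 0.5 kcal/mol, against 15.8 kcal/mol for a reaction energy alone, both as sizes; in eight pairs out of ten the change is 1.0 kcal/mol or less; ranking is possible in electronic energy for 79 pairs: in free energy the ranking comes out the same in 53, opposite in none, too close to call in 26; this pair was itself counted. Looking ahead to the next pair of this class, carry the difference in electronic energy over unchanged; eight times out of ten the difference in free energy lies within 1.0 kcal/mol of that; of the 79 ranked pairs the ranking survives in 53; single reaction energies are shifted at least twice as much, 15.8 kcal/mol against 0.5 kcal/mol in the median; agreement between the two settings is counted; the accuracy of the harmonic treatment is a separate matter. This pair: a change of 2.4 kcal/mol in the difference, outside the 1.0 kcal/mol that covers eight pairs in ten; in electronic energy as in free energy, the lower reaction energy belongs to the isopropoxy member.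

How often such an estimate holds was counted on some computed cases of the class; for further cases it may hold less often.

On the same geometries the more reliable ωB97M-V/def2-TZVP gives electronic reaction energies of -50.9 kcal/mol for the 4-nitrophenyl member and -59.3 kcal/mol for the isopropoxy member.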